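Bonds to make and break in `C[C@H:7]1[S:8][CH:3]=[C:1]1C(F)(F)F>>C/[CH:7]=[C:1](\C(F)(F)F)[CH:3]=[S:8]`: S8-C7 breaks, C1-C7 rises to a double bond, S8-C3 rises to a double bond, and C3-C1 drops to a single bond. As drawn, from left to right, this step is a four-electron ring opening of a 2H-thiete. The reactant's four-membered ring runs C7, S8, C3, C1. C7 is the saturated ring carbon and a stereocentre, bearing a methyl group and a hydrogen. C1 bears the trifluoromethyl group, and C3 bears a hydrogen. The product is an open chain, an unsaturated thioaldehyde: C3 now carries the thioaldehyde sulfur, and C7 is no longer a stereocentre. On the new alkene, the methyl group on C7 stands cis to the trifluoromethyl group on C1. Both barriers are electronic energies in the gas phase, counted from the reactant at its lowest located minimum, on geometries from B3LYP-D3(BJ)/def2-SVP. The barrier of this step: 21.5 kcal/mol at B3LYP-D3(BJ)/def2-SVP; 21.7 kcal/mol at B3LYP-D3(BJ)/def2-TZVP; the move, +0.2 kcal/mol. In its class 106 steps are computed alike, median move 0.0 kcal/mol; the middle eight tenths reach from -0.3 kcal/mol to +0.6 kcal/mol: this step lies inside that span. The class's median move, 0.0 kcal/mol, is slight, and the allowance is what counts; for a next step of this class computed alike, add the class's median to its barrier at B3LYP-D3(BJ)/def2-SVP and allow 0.6 kcal/mol either way for the barrier at B3LYP-D3(BJ)/def2-TZVP: among the steps counted the allowance covered eight of ten or more. By themselves this step's two barriers differ by 0.2 kcal/mol; once the median is added the distance is 0.2 kcal/mol (the sum: 21.5 kcal/mol): within the allowance. This step is itself among the 106 steps counted.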